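`CC[C:1]([CH:4]=[CH2:3])=[CH2:6].COC(=O)[CH:9]=[CH2:8]`

Two new bonds have to be made, C3-C8 and C6-C9. On the way, C3-C4 drops to a single bond, C1-C6 drops to a single bond, C8-C9 drops to a single bond, and C4-C1 rises to a double bond. Written out for the ethyl member, the whole change is `CC[C:1]([CH:4]=[CH2:3])=[CH2:6].COC(=O)[CH:9]=[CH2:8]>>CC[C:1]1=[CH:4][CH2:3][CH2:8][C@H:9](C(=O)OC)[CH2:6]1`. The diene `[CH2:3]=[CH:4][C:1](=[CH2:6])CC` brings C1, C3, C4 and C6, and the unsaturated ester `[CH2:8]=[CH:9]C(=O)OC` brings C8 and C9. C9 carries the ester group and C8 is a bare methylene end. The product `CCC1=CCC[C@H](C(=O)OC)C1` has a new ring of six carbon atoms. In every member the reacting atoms form a ring of six atoms at the transition state.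

The unsaturated ester stays the same in all six members, and the one thing that changes is the group on C1. C1 is bonded to C6, one end of the new C6-C9 bond, and reaches C3, one end of the new C3-C8 bond, through C4. So the group sits on an inner carbon of the diene, and neither C3 nor C6 carries it. In the product the group is still on C1, now at one end of the ring's double bond.

As drawn, the six fall into three sets, by the atom that joins the group to C1. Carbon does this in the ethyl member, in the trifluoromethyl member `C=CC(=C)C(F)(F)F` and in the methyl member `C=CC(=C)C`. The ethyl and methyl groups differ by one methylene unit, and the trifluoromethyl carbon carries three fluorine atoms. Oxygen does it in the methoxy member `C=CC(=C)OC`. A halogen does it in the fluoro member `C=CC(=C)F` and the chloro member `C=CC(=C)Cl`.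

My questions are plain ones. How high is the climb to the transition state for each group on C1? And which other quantity changes from member to member along with that climb: a distance in the forming ring, or the energy of the whole change?

What follows is electronic energy at ωB97M-V/def2-TZVP on geometries from B3LYP-D3(BJ)/def2-SVP in the gas phase wherever nothing else is named, with each barrier counted from the separated molecules. The members are compared by their exo transition states, and the endo ones are left out. The lowest barrier in electronic energy above the separated molecules at ωB97M-V/def2-TZVP//B3LYP-D3(BJ)/def2-SVP in the gas phase in the series is 14.9 kcal/mol, for the trifluoromethyl member. The highest barrier in electronic energy above the separated molecules at ωB97M-V/def2-TZVP//B3LYP-D3(BJ)/def2-SVP in the gas phase in the series is 19.9 kcal/mol, for the methoxy member. The calculation also finds a 17.5 kcal/mol barrier in electronic energy above the separated molecules at ωB97M-V/def2-TZVP//B3LYP-D3(BJ)/def2-SVP in the gas phase for the ethyl member. Next comes a 17.2 kcal/mol barrier in electronic energy above the separated molecules at ωB97M-V/def2-TZVP//B3LYP-D3(BJ)/def2-SVP in the gas phase for the chloro member. The barrier in electronic energy above the separated molecules at ωB97M-V/def2-TZVP//B3LYP-D3(BJ)/def2-SVP in the gas phase for the fluoro member, 18.6 kcal/mol, and that for the methyl member, 18.4 kcal/mol, are about the same.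

Bond orders are Wiberg bond orders in the IAO basis, at B3LYP-D3(BJ)/def2-SVP. How far have the new bonds come at the transition state? The transition state is early in all six members. On average the two forming bonds stand at 34% of their change in bond order at the transition state of the trifluoromethyl member, and on average the two forming bonds stand at 37% of their change in bond order at the transition state of the methoxy member.

Now the lengths. Each transition state gives two distances to read, one across C3-C8 and one across C6-C9, and these are the two gaps that have to close. The optimised structures show 2.12 Å for C3-C8 and 2.43 Å for C6-C9 at the transition state of the ethyl member, and 2.16 Å for C3-C8 and 2.38 Å for C6-C9 at the transition state of the trifluoromethyl member. Next stand 2.10 Å for C3-C8 and 2.44 Å for C6-C9 at the transition state of the fluoro member, and 2.11 Å for C3-C8 and 2.42 Å for C6-C9 at the transition state of the methyl member. Then come 2.08 Å for C3-C8 and 2.41 Å for C6-C9 at the transition state of the methoxy member, and 2.13 Å for C3-C8 and 2.41 Å for C6-C9 at the transition state of the chloro member. Does the C3-C8 distance go along with the barrier here?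

Among the six members, in every pair that differs in both, the lower barrier in electronic energy above the separated molecules at ωB97M-V/def2-TZVP//B3LYP-D3(BJ)/def2-SVP in the gas phase goes with the longer C3-C8 distance at the transition state; in six further pairs the barrier differs though that distance does not.

Now the reaction energies, from the separate molecules to the closed ring. Closing the ring comes with a reaction energy of -47.4 kcal/mol in electronic energy between the separate, relaxed molecules of the two sides at ωB97M-V/def2-TZVP//B3LYP-D3(BJ)/def2-SVP in the gas phase for the ethyl member, and with a reaction energy of -50.2 kcal/mol in electronic energy between the separate, relaxed molecules of the two sides at ωB97M-V/def2-TZVP//B3LYP-D3(BJ)/def2-SVP in the gas phase for the trifluoromethyl member. The same change carries a reaction energy of -46.8 kcal/mol in electronic energy between the separate, relaxed molecules of the two sides at ωB97M-V/def2-TZVP//B3LYP-D3(BJ)/def2-SVP in the gas phase for the fluoro member, and a reaction energy of -47.1 kcal/mol in electronic energy between the separate, relaxed molecules of the two sides at ωB97M-V/def2-TZVP//B3LYP-D3(BJ)/def2-SVP in the gas phase for the methyl member. Then there are a reaction energy of -46.6 kcal/mol in electronic energy between the separate, relaxed molecules of the two sides at ωB97M-V/def2-TZVP//B3LYP-D3(BJ)/def2-SVP in the gas phase for the methoxy member, and a reaction energy of -48.0 kcal/mol in electronic energy between the separate, relaxed molecules of the two sides at ωB97M-V/def2-TZVP//B3LYP-D3(BJ)/def2-SVP in the gas phase for the chloro member. Does the reaction energy go along with the barrier here?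

Among the six members, in every pair that differs in both, the lower barrier in electronic energy above the separated molecules at ωB97M-V/def2-TZVP//B3LYP-D3(BJ)/def2-SVP in the gas phase goes with the lower reaction energy between the separate, relaxed molecules of the two sides; in five further pairs the barrier differs though the reaction energy does not.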